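Notes to self on the fragmentation of `C[N:4]([CH3:7])[CH2:1][C:8]#[N:9]`, bonds to be made and broken up front. N9-H7 forms. C7-H7 breaks. N4-C1 breaks. Those are the three changes that connect or disconnect atoms. The rest is bookkeeping in the drawn structures: C7-N4 rises to a double bond, C1-C8 rises to a double bond, and the triple bond C8-N9 drops to a double bond. With labels the whole thing is `C[N:4]([CH3:7])[CH2:1][C:8]#[N:9]>>C[N:4]=[CH2:7].[NH:9]=[C:8]=[CH2:1]`.

Reading the reactant `C[N:4]([CH3:7])[CH2:1][C:8]#[N:9]`: N4 is a tertiary amine nitrogen carrying two methyl groups and the methylene C1, and C1 carries the cyano group made of C8 and N9. H7 sits on one of the methyl carbons, C7. Going round from H7 through C7, N4, C1, C8 and N9 and closing on H7 gives six atoms, so the reacting atoms form a ring of six in the transition state. The products are `[CH2:7]=[N:4]C`, which keeps N4 and C7, and `[CH2:1]=[C:8]=[NH:9]`, which keeps C1, C8 and N9 and picks up H7 on nitrogen.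

Questions to carry along the path. Where does the transition state lie in the stretch where the bonds change? How many stages does the path have? How high is the barrier?

Conventions, so I do not mix things up when I come back to this: charges are IAO charges and bond orders are Wiberg bond orders in the IAO basis. For the energies, barriers are counted from the minimum at the reactant end of the path; unless something else is named they are given in electronic energy, in the gas phase, at B3LYP-D3(BJ)/def2-SVP.

On the number of stages, the path has a single stage.

Start at the reactant end. The things to look at are the distance from H7 to the nitrile nitrogen N9, and the state of the two bonds that have to go. The calculation gives the following for the molecule there: 2% into the stretch of the path in which the bonds change, the electronic energy at B3LYP-D3(BJ)/def2-SVP in the gas phase stands at 20.7 kcal/mol above the minimum at the reactant end of the path; N9-H7 is 1.88 Å long (bond order 0.05), C7-H7 is 1.10 Å long (0.90), N4-C1 is 1.58 Å long (0.95).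

Next stop is the top of the path. Same three bonds, same three things to check: the length and order of the contact to N9, what is left between C7 and H7, and what is left between N4 and C1. As for the location, the transition state comes at 57% of the stretch of the path in which the bonds change, and judged by how far the bond changes have come, the transition state is late. In the calculated structure, 57% into the stretch of the path in which the bonds change, the electronic energy at B3LYP-D3(BJ)/def2-SVP in the gas phase stands at 64.0 kcal/mol above the minimum at the reactant end of the path; N9-H7 is 1.21 Å long (bond order 0.55), C7-H7 is 1.50 Å long (0.33), N4-C1 is 2.07 Å long (0.42).

How far along does each of the three bonds reach its midpoint? According to the calculation, N9-H7 is half changed at 53% of the stretch of the path in which the bonds change, C7-H7 is half changed at 53% of that stretch, and N4-C1 is half changed at 53% of that stretch.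

That leaves the height. From the path itself the calculation gives a barrier of 64.0 kcal/mol in electronic energy above the minimum at the reactant end of the path at B3LYP-D3(BJ)/def2-SVP in the gas phase. A single-point energy on the same geometries gives a barrier of 72.0 kcal/mol in electronic energy above the minimum at the reactant end of the path at ωB97M-V/def2-TZVP//B3LYP-D3(BJ)/def2-SVP in the gas phase.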